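`C=[CH:8][NH:7][C:1](C)(N)[CH2:4]C`

The bonds to be made and broken, C4-H8, C8-H8 and C1-C4, carry labels on their carbon atoms in the drawn reaction `C=[CH:8][NH:7][C:1](C)(N)[CH2:4]C>>C=[C-:8]/[NH+:7]=[C:1](\C)N.C[CH3:4]`. In this step a carbon-hydrogen bond forms, a carbon-carbon bond breaks, a carbon-hydrogen bond breaks and a carbon-nitrogen single bond becomes a double bond; the steps of its class, steps that start from one molecule, taken from two public data sets and computed anew, all share this pattern of bonds between the same elements. For the class it counts which bonds change and which of them share an atom, nothing else in the molecule; no member has more than 9 non-hydrogen atoms. The reactant is a single open-chain molecule with two nitrogen atoms on one carbon. That carbon, C1, is saturated and bears four substituents: an amino group, a methyl group, N7, and an ethyl group attached through its methylene carbon C4. N7 carries one hydrogen and links C1 to a vinyl group, whose inner carbon C8 holds H8 and is double-bonded to a terminal methylene carbon. Between C8 and C4 the drawn chain runs through N7 and C1. C8-H8 breaks, C4-H8 forms and C1-C4 breaks. The fragment cut from C1 is ethane, with the former H8 on C4. The other product is `C=[C-:8]/[NH+:7]=[C:1](\C)N`: C1-N7 rises to a double bond, leaving C1 with the methyl and amino groups beside it. N7 is drawn with a formal positive charge, and C8, which has lost H8, with a formal negative charge. Measured from the minimum at the reactant end of the path, the two barriers share one level, B3LYP-D3(BJ)/def2-SVP in the gas phase, which also gave geometries and harmonic frequencies; in this class one molecule passes through the saddle point. The zero-point energy is the vibrational energy left at absolute zero; the saddle point's share less the starting point's is added to the electronic barrier. For this step the calculation gives 79.3 kcal/mol in electronic energy and 73.1 kcal/mol with zero-point energy: its correction is -6.2 kcal/mol. Among 38 steps of this class the correction runs from -6.3 kcal/mol to -3.9 kcal/mol in four cases of five, with -5.7 kcal/mol as its median; the step told here lies inside that range. To estimate a further step of this class, take 5.7 kcal/mol off its electronic barrier and expect to be within 1.8 kcal/mol, as for at least four in five counted steps. Here: 79.3 kcal/mol less 5.7 kcal/mol leaves 73.6 kcal/mol, against 73.1 kcal/mol computed: 0.5 kcal/mol apart, inside the margin.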